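`[CH:2]#[N+:8][S-:3].COc1ccc(C[C:4]#[CH:7])cc1`

Two bonds have to be made, C2-C7 and S3-C4, in `[CH:2]#[N+:8][S-:3].COc1ccc(C[C:4]#[CH:7])cc1>>COc1ccc(C[c:4]2[s:3][n:8][cH:2][cH:7]2)cc1`. Nothing has to break outright. C2-N8 is a triple bond on the left, and its order goes down. C7-C4 is a triple bond on the left too, and its order goes down as well. Now I read the ends. C2 carries a hydrogen and stands at one end of the three-atom unit, with S3 at the other end and N8 in the middle. C7 carries a hydrogen as well. C4 carries the methylene link to the methoxyphenyl ring. So S3 has to meet C4, C2 has to meet C7, and the product has S3, N8, C2, C7 and C4 in a five-membered ring.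

The step drawn here, read from left to right, is a 1,3-dipolar cycloaddition of a nitrile sulfide to an alkyne.

I take the structures as they were optimised: the saddle point and the minima on both sides, all at B3LYP-D3(BJ)/def2-SVP. Every other level is a single point on those structures. That leaves me with open questions. How high is the barrier where the structures were found? What does each other level do to that number? And how far does the reaction energy differ from level to level? I fix the order of work now: shifts, then barriers, then reaction energies. I go name by name, and inside a name basis set by basis set.

What follows is electronic energy at B3LYP-D3(BJ)/def2-SVP in the gas phase, with each barrier counted from the separated molecules, wherever nothing else is named.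

I start with the shifts. First, going from B3LYP-D3(BJ)/def2-SVP to M06-2X/6-31G(d)//B3LYP-D3(BJ)/def2-SVP, in electronic energy in the gas phase, raises the barrier, counted from the separated molecules, by 4.4 kcal/mol. With the other basis set under that name, going from B3LYP-D3(BJ)/def2-SVP to M06-2X/def2-TZVP//B3LYP-D3(BJ)/def2-SVP, in electronic energy in the gas phase, raises the barrier, counted from the separated molecules, by 6.0 kcal/mol. Then I change the name, and going from B3LYP-D3(BJ)/def2-SVP to ωB97X-D/def2-SVP//B3LYP-D3(BJ)/def2-SVP, in electronic energy in the gas phase, raises the barrier, counted from the separated molecules, by 4.5 kcal/mol. Same name, other basis set, and going from B3LYP-D3(BJ)/def2-SVP to ωB97X-D/def2-TZVP//B3LYP-D3(BJ)/def2-SVP, in electronic energy in the gas phase, raises the barrier, counted from the separated molecules, by 6.6 kcal/mol. The remaining name has one level here, and going from B3LYP-D3(BJ)/def2-SVP to PBE0-D3(BJ)/def2-TZVP//B3LYP-D3(BJ)/def2-SVP, in electronic energy in the gas phase, raises the barrier, counted from the separated molecules, by 1.5 kcal/mol.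

Now the barriers themselves, and I begin where the structures were found, with a barrier that comes to 5.3 kcal/mol in electronic energy above the separated molecules at B3LYP-D3(BJ)/def2-SVP in the gas phase. The first single point brings me to a barrier that comes to 9.7 kcal/mol in electronic energy above the separated molecules at M06-2X/6-31G(d)//B3LYP-D3(BJ)/def2-SVP in the gas phase. I stay with that name and note a barrier that comes to 11.3 kcal/mol in electronic energy above the separated molecules at M06-2X/def2-TZVP//B3LYP-D3(BJ)/def2-SVP in the gas phase. The next name gives a barrier that comes to 9.8 kcal/mol in electronic energy above the separated molecules at ωB97X-D/def2-SVP//B3LYP-D3(BJ)/def2-SVP in the gas phase. Its other basis set shows a barrier that comes to 11.9 kcal/mol in electronic energy above the separated molecules at ωB97X-D/def2-TZVP//B3LYP-D3(BJ)/def2-SVP in the gas phase. I close the row with a barrier that comes to 6.8 kcal/mol in electronic energy above the separated molecules at PBE0-D3(BJ)/def2-TZVP//B3LYP-D3(BJ)/def2-SVP in the gas phase.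

The remaining question is the other end of the path: the product against the two separate reactants. I keep the same order and begin with a reaction energy of -85.7 kcal/mol in electronic energy between the separate, relaxed molecules of the two sides at B3LYP-D3(BJ)/def2-SVP in the gas phase. The first single point puts in a reaction energy of -87.6 kcal/mol in electronic energy between the separate, relaxed molecules of the two sides at M06-2X/6-31G(d)//B3LYP-D3(BJ)/def2-SVP in the gas phase. Its partner basis set has a reaction energy of -84.2 kcal/mol in electronic energy between the separate, relaxed molecules of the two sides at M06-2X/def2-TZVP//B3LYP-D3(BJ)/def2-SVP in the gas phase. I turn to the next name and find a reaction energy of -90.7 kcal/mol in electronic energy between the separate, relaxed molecules of the two sides at ωB97X-D/def2-SVP//B3LYP-D3(BJ)/def2-SVP in the gas phase. The other basis set carries a reaction energy of -88.9 kcal/mol in electronic energy between the separate, relaxed molecules of the two sides at ωB97X-D/def2-TZVP//B3LYP-D3(BJ)/def2-SVP in the gas phase. I end with a reaction energy of -95.4 kcal/mol in electronic energy between the separate, relaxed molecules of the two sides at PBE0-D3(BJ)/def2-TZVP//B3LYP-D3(BJ)/def2-SVP in the gas phase.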